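How high is the barrier of the step `COC(=O)[N:2]=[N+:4]=[N-:9].COC[C:7]#[C:5]C>>COC[c:7]1[n:2](C(=O)OC)[n:4][n:9][c:5]1C`, how long are its two new bonds at the transition state, and where along the path does that transition state lie?

The forecaster could see the structures, the bonds that change, the level and the medium; it could see no number of the calculation. The step drawn here, read from left to right, is a 1,3-dipolar cycloaddition of an azide to an alkyne. Partner A is `COC(=O)[N:2]=[N+:4]=[N-:9]`, which bears N2, N4 and N9, and partner B is `C[C:5]#[C:7]COC`, which bears C5 and C7.

Read from the drawing, partner A carries the ester group on N2, N9 is its terminal nitrogen, and N4 stands between the two. Partner B has a methyl group on C5 and a methoxymethyl group on C7, and a triple bond joins these two carbons. N2-C7 forms and N9-C5 forms, and the product `COC[c:7]1[c:5](C)[n:9][n:4][n:2]1C(=O)OC` holds a five-membered ring of N2, N4, N9, C5 and C7, with the ester group still on N2.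

The forecaster reasoned that the ester group would draw electron density out of the azide and make it the electron-poor partner. It expected the main interaction to be donation from the filled alkyne orbital into the empty azide orbital. It thought this empty orbital would be concentrated on N9 and to a lesser extent on N2. The forecaster judged the methyl group to be a slightly better donor than the methoxymethyl group. It assumed the ether oxygen to be mildly withdrawing. It then took C5 to be the somewhat richer carbon, which is probably mistaken, as these groups tend to polarise the triple bond towards C7. The forecaster concluded that C5 would pair with the electrophilic N9. It expected an uneven saddle point with N9-C5 shorter than N2-C7. It expected the transition state to lie about midway along the path. The forecaster judged the two partners to be a reasonably matched pair. It expected an added entropic cost for ordering them, on top of the climb from their complex.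

In the calculation the path has a single stage, and its saddle point carries a single imaginary frequency of 328i cm-1. At the ester-bearing nitrogen the optimised structure has an N2-C7 distance of 2.25 Å at the transition state, and the forecast of 2.30 Å for N2-C7 is 0.05 Å longer than the calculated value and counts as a hit. At the terminal nitrogen the computed saddle point has an N9-C5 distance of 2.14 Å, and the forecast of 2.15 Å for N9-C5 is 0.01 Å longer than the calculated value and counts as a hit. The closed ring has an N2-C7 distance of 1.38 Å at the product end of the path and an N9-C5 distance of 1.38 Å.

For a measure beyond length, by bond order is meant the Wiberg bond order in the IAO basis, by charge the IAO charge, at B3LYP-D3(BJ)/def2-SVP. The saddle point has N2-C7 with a bond order of 0.23 at the transition state and N9-C5 with a bond order of 0.31. Inside the partners it has N2-N4 with a bond order of 1.37, N4-N9 with a bond order of 2.16 and C7-C5 with a bond order of 2.46. The motion across the saddle point divides as well: of the stretching of the two forming bonds in the imaginary mode, N2-C7 makes up 22%, and of the stretching of the two forming bonds in the imaginary mode, N9-C5 makes up 78%. N2-C7 has covered 20% of the way to its product bond order at the transition state, and N9-C5 has covered 24% of the way to its product bond order. The two forming bonds have made 22% of their change in bond order on average. As to where the transition state lies on the path, the blind forecast that the transition state would be central does not hold: the transition state is early.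

What remains is the height of the climb. For the energies, unless something else is named, an energy here is a free energy (low modes after Grimme, 1 atm) at ωB97M-V/def2-TZVP on geometries from B3LYP-D3(BJ)/def2-SVP in the gas phase and a barrier is counted from the complex of the two partners. Across the whole step the calculation gives a -55.2 kcal/mol reaction energy at ωB97M-V/def2-TZVP//B3LYP-D3(BJ)/def2-SVP in the gas phase, in free energy (low modes after Grimme, 1 atm), between the minima at the two ends of the path. Keeping the structures of the saddle point and of the minima on both sides as B3LYP-D3(BJ)/def2-SVP gave them, the barrier in free energy (low modes after Grimme, 1 atm) above the complex of the two partners in the gas phase is 21.5 kcal/mol at B3LYP-D3(BJ)/def2-SVP, 19.7 kcal/mol at B3LYP-D3(BJ)/6-31G(d), 28.5 kcal/mol at M06-2X/def2-TZVP, 21.2 kcal/mol at PBE0-D3(BJ)/def2-SVP and 25.6 kcal/mol at ωB97M-V/def2-TZVP. The blind forecast of 30.0 kcal/mol for the barrier in free energy (low modes after Grimme, 1 atm) above the complex of the two partners at ωB97M-V/def2-TZVP//B3LYP-D3(BJ)/def2-SVP in the gas phase lies 4.4 kcal/mol over the calculated value.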